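`C[N:8]=[CH2:9].C[C:7](C)=[CH:4]O`

The bonds to make are C9-C7 and N8-C4, and the double bonds to reduce are C7-C4 and C9-N8, in `C[N:8]=[CH2:9].C[C:7](C)=[CH:4]O>>C[N:8]1[CH2:9][C:7](C)(C)[CH:4]1O`. What changes in this step is this: a carbon-carbon bond forms, a carbon-nitrogen bond forms, a carbon-carbon double bond becomes a single bond and a carbon-nitrogen double bond becomes a single bond; the class of this step holds steps that start from two molecules, taken from a public data set and computed anew, that share one pattern of such changes with it. For the class it counts which bonds change and which of them share an atom, nothing else in the molecules; no member has more than 10 non-hydrogen atoms.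

Which molecules carry these atoms? One is an imine, in which N8 bears a methyl group and stands double-bonded to C9, a methylene end. The other is an enol, in which C7 bears two methyl groups and stands double-bonded to C4, and C4 bears one hydrogen and a hydroxyl group.

Which end meets which? C9, the methylene end, meets C7, the carbon with the two methyl groups, and the new bond C9-C7 forms. N8 meets C4, the carbon with the hydroxyl group, and the new bond N8-C4 forms. C7-C4 drops to a single bond, and C9-N8 drops to a single bond. At the saddle point the reacting atoms form a ring of four atoms.

What is new in the product? It is an azetidine, a saturated ring of four atoms closed by the two new bonds. N8 now bears three carbons, C7 bears four carbons, and C4 bears the ring nitrogen beside its hydroxyl group.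

Electronic energies in the gas phase, barriers from the separated molecules; both levels on geometries from B3LYP-D3(BJ)/def2-SVP.

This step's barrier is 58.1 kcal/mol at M06-2X/def2-TZVP and 57.3 kcal/mol at ωB97M-V/def2-TZVP: it moves by -0.8 kcal/mol. That move has a median of -1.0 kcal/mol in its class (85 steps computed alike) and runs from -2.0 kcal/mol to -0.4 kcal/mol in eight of ten: this step lies inside that span. Take the barrier at M06-2X/def2-TZVP of a next step computed alike and add the median of its class; the barrier at ωB97M-V/def2-TZVP should lie within 1.0 kcal/mol of that: it held in eight of ten or more of these steps. With nothing added this step's barriers at M06-2X/def2-TZVP and at ωB97M-V/def2-TZVP lie 0.8 kcal/mol apart; adding the median gives 57.1 kcal/mol and leaves 0.2 kcal/mol: within the allowance. This step is one of the 85 steps counted.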